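In `CO[B:3](OC)[CH2:9]/[CH:7]=[CH:2]/Cl` the boron atom B3 carries two methoxy groups and the methylene carbon C9; C9 is joined to C7, and C7 is double-bonded to C2, which bears a chlorine atom and a hydrogen. In `FC[CH:8]=[O:6]` the carbonyl carbon C8 bears a hydrogen and a fluoromethyl group, and O6 is its oxygen. The reaction as drawn is `CO[B:3](OC)[CH2:9]/[CH:7]=[CH:2]/Cl.FC[CH:8]=[O:6]>>CO[B:3](OC)[O:6][C@@H:8](CF)[C@@H:2](Cl)[CH:7]=[CH2:9]`. The step drawn here, read from left to right, is an allylboration of an aldehyde. C2, the chlorine-bearing carbon of the alkene, forms a new bond to the carbonyl carbon C8, and B3 forms a new bond to O6, while C9-B3 breaks. In the same step C2-C7 drops to a single bond, C7-C9 rises to a double bond, and O6-C8 drops to a single bond. At the saddle point the reacting atoms B3, O6, C8, C2, C7 and C9 form a ring of six atoms, in a boat shape. In the product `[CH2:9]=[CH:7][C@H:2](Cl)[C@H:8](CF)[O:6][B:3](OC)OC`, C2 and C8 are joined, C7 and C9 make up a terminal alkene on C2, and B3 bears O6 and the two methoxy groups. Electronic energies in the gas phase, barriers from the separated molecules; both levels on geometries from B3LYP-D3(BJ)/def2-SVP. This step's barrier is 10.4 kcal/mol at M06-2X/def2-TZVP and 13.0 kcal/mol at ωB97M-V/def2-TZVP: it moves by +2.6 kcal/mol. Computed alike, 56 steps of its class show a median move of +2.1 kcal/mol; eight of ten are found in the span from +1.6 kcal/mol to +2.6 kcal/mol: this step lies at the upper edge of that span. For a next step of this class computed alike, add the class's median to its barrier at M06-2X/def2-TZVP and allow 0.5 kcal/mol either way for the barrier at ωB97M-V/def2-TZVP: of the steps counted, eight of ten or more bear that out. By themselves this step's two barriers differ by 2.6 kcal/mol; the median puts the sum at 12.5 kcal/mol, a distance of 0.5 kcal/mol: within the allowance. This step is one of the 56 steps counted.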